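In `CCC[CH2:7][OH:9].CC(C)(F)[CH:1]=[O:6]>>CCC[CH:7]=[O:9].CC(C)(F)[CH2:1][OH:6]`, two bonds have to form, H7-C1 and H9-O6, and two have to break, H7-C7 and O9-H9. The step drawn here, read from left to right, is an uncatalysed transfer of two hydrogens from an alcohol to a carbonyl group. Both hydrogens leave the alcohol `CCC[CH2:7][OH:9]`: H7 from its carbon C7 and H9 from its oxygen O9. Both arrive at the aldehyde `CC(C)(F)[CH:1]=[O:6]`: the former H7 on the carbonyl carbon C1 and the former H9 on the carbonyl oxygen O6. In the drawn products, C7-O9 rises to a double bond and C1-O6 drops to a single bond, which gives the aldehyde `CCCC=O` and the alcohol `CC(C)(F)CO`.

The structures fix which atoms change partners, and they leave the height of the saddle point open. How high does that saddle point lie? Once a height is named, what kind of energy is it, counted from which zero, at which level of theory and in which medium? One saddle point can carry several numbers, all correct, so each choice has to be named.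

Energies are given in electronic energy at ωB97M-V/def2-TZVP//B3LYP-D3(BJ)/def2-SVP in the gas phase and a barrier is counted from the separated molecules, unless something else is named. For the saddle point of this step, the calculation finds a barrier that comes to 24.3 kcal/mol above the separated molecules, in electronic energy at ωB97M-V/def2-TZVP//B3LYP-D3(BJ)/def2-SVP in the gas phase.

Zero-point energy is the next term to enter. With it the saddle point has a barrier that comes to 21.8 kcal/mol above the separated molecules, in electronic energy with zero-point energy at ωB97M-V/def2-TZVP//B3LYP-D3(BJ)/def2-SVP in the gas phase. Thermal terms then turn this into an enthalpy, and the calculation arrives at a barrier that comes to 21.1 kcal/mol above the separated molecules, in enthalpy at ωB97M-V/def2-TZVP//B3LYP-D3(BJ)/def2-SVP in the gas phase. Free energy comes after that, and its first form is a barrier that comes to 34.5 kcal/mol above the separated molecules, in free energy (harmonic, 1 atm) at ωB97M-V/def2-TZVP//B3LYP-D3(BJ)/def2-SVP in the gas phase. Treating the low modes separately gives a barrier that comes to 35.3 kcal/mol above the separated molecules, in free energy (low modes after Grimme, 1 atm) at ωB97M-V/def2-TZVP//B3LYP-D3(BJ)/def2-SVP in the gas phase. The standard state of a free energy for a dissolved species is the reference concentration, chosen by convention, to which that free energy is referred. Changing that reference leads to a barrier that comes to 32.6 kcal/mol above the separated molecules, in free energy (harmonic, 1 M) at ωB97M-V/def2-TZVP//B3LYP-D3(BJ)/def2-SVP in the gas phase, and to a barrier that comes to 33.4 kcal/mol above the separated molecules, in free energy (low modes after Grimme, 1 M) at ωB97M-V/def2-TZVP//B3LYP-D3(BJ)/def2-SVP in the gas phase.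

What happens when the geometries stay as they are and the method of the energy changes? On the geometries optimised at B3LYP-D3(BJ)/def2-SVP, the saddle point's and those of the minima on both sides, the barrier in electronic energy above the separated molecules in the gas phase comes to 15.5 kcal/mol at B3LYP-D3(BJ)/def2-SVP, 20.9 kcal/mol at B3LYP-D3(BJ)/def2-TZVP, 17.4 kcal/mol at PBE0-D3(BJ)/def2-TZVP and 24.3 kcal/mol at ωB97M-V/def2-TZVP. Against the level that produced the geometries, two shifts can be stated. From B3LYP-D3(BJ)/def2-SVP to B3LYP-D3(BJ)/def2-TZVP//B3LYP-D3(BJ)/def2-SVP the barrier, counted from the separated molecules, rises by 5.4 kcal/mol; both barriers are in electronic energy in the gas phase. Likewise, from B3LYP-D3(BJ)/def2-SVP to PBE0-D3(BJ)/def2-TZVP//B3LYP-D3(BJ)/def2-SVP the barrier, counted from the separated molecules, rises by 1.9 kcal/mol; both barriers are in electronic energy in the gas phase.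

What does a continuum medium do to the barrier? Two solvents and two models remain. At B3LYP-D3(BJ)/def2-SVP, in electronic energy, a conductor-like polarizable continuum model of acetonitrile in place of the gas phase raises the barrier, counted from the separated molecules, by 2.0 kcal/mol. With the other model of that solvent, at B3LYP-D3(BJ)/def2-SVP, in electronic energy, the SMD (solvation model based on density) continuum model of acetonitrile in place of the gas phase raises the barrier, counted from the separated molecules, by 1.1 kcal/mol. With the second solvent, at B3LYP-D3(BJ)/def2-SVP, in electronic energy, a conductor-like polarizable continuum model of toluene in place of the gas phase raises the barrier, counted from the separated molecules, by 1.1 kcal/mol. And with the other model of that solvent, at B3LYP-D3(BJ)/def2-SVP, in electronic energy, the SMD (solvation model based on density) continuum model of toluene in place of the gas phase moves the barrier, counted from the separated molecules, by 0.7 kcal/mol: the two values count as about the same.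

Where does the step lead once the two hydrogens have moved? The step ends with a reaction energy that comes to -5.3 kcal/mol between the minima at the two ends of the path, in electronic energy at B3LYP-D3(BJ)/def2-SVP in the gas phase. The same path shows a reaction energy that comes to -5.4 kcal/mol between the minima at the two ends of the path, in electronic energy at ωB97M-V/def2-TZVP//B3LYP-D3(BJ)/def2-SVP in the gas phase.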